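`CC(C)C[C:4]([C:6](C)=[O:5])=[C:10]=[O:2].C[C:3]#[CH:8]`

O5-C3 and C10-C8 are the two bonds to make, and the reaction as drawn names their atoms: `CC(C)C[C:4]([C:6](C)=[O:5])=[C:10]=[O:2].C[C:3]#[CH:8]>>CC(C)C[c:4]1[c:6](C)[o:5][c:3](C)[cH:8][c:10]1=[O:2]`. The step drawn here, read from left to right, is a [4+2] cycloaddition of an alpha-oxoketene with an alkyne to a 4H-pyran-4-one.

On the left stands the alpha-oxoketene `C[C:6](=[O:5])[C:4](=[C:10]=[O:2])CC(C)C`. Its C4 bears an isobutyl group, the ketene carbon C10 with its oxygen O2, and the acetyl carbon C6, which carries a methyl group and the carbonyl oxygen O5. Its partner is the alkyne `[CH:8]#[C:3]C`, propyne, with a methyl group on C3 and a hydrogen on C8. On the right stands `C[c:3]1[cH:8][c:10](=[O:2])[c:4](CC(C)C)[c:6](C)[o:5]1`, a six-membered ring of C4, C6, O5, C3, C8 and C10. O5 is the ring oxygen, and O2 is the carbonyl oxygen on C10.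

O5-C3 forms between the acetyl oxygen and the methyl-bearing alkyne carbon. C10-C8 forms between the ketene carbon and the alkyne carbon that bears the hydrogen. Nothing leaves either molecule, and no two atoms bonded on the left end up unbonded on the right. O5-C6 drops to a single bond, and C4-C10 drops to a single bond. C3-C8 drops to a double bond, and C6-C4 rises to a double bond. In the product, C3 is bonded to O5, C8 and its methyl group, and C8 to C3, C10 and its hydrogen.

One set of geometries, optimised at B3LYP-D3(BJ)/def2-SVP, serves both levels; electronic energies in the gas phase are used throughout; by reaction energy is meant the difference between the separate, relaxed molecules of the two sides. This step's reaction energy reads -64.9 kcal/mol at B3LYP-D3(BJ)/def2-SVP and -56.9 kcal/mol at B3LYP-D3(BJ)/def2-TZVP; that is a shift of +8.0 kcal/mol. Over 277 counted steps of this class, the same change of level shifts the reaction energy by +7.7 kcal/mol in the median, by +7.0 kcal/mol to +8.8 kcal/mol in eight of ten; this step, one of those counted, lies inside that span. For a further step of this class, the reaction energy at B3LYP-D3(BJ)/def2-TZVP is estimated as the one at B3LYP-D3(BJ)/def2-SVP plus 7.7 kcal/mol; 1.1 kcal/mol is the margin, that span's farthest reach from its median; the margin is on the shift between the two levels alone, not on how accurate either level is. This step by the rule: -64.9 kcal/mol plus 7.7 kcal/mol comes to -57.2 kcal/mol, where B3LYP-D3(BJ)/def2-TZVP gives -56.9 kcal/mol; the difference, 0.3 kcal/mol, is inside the margin.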